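`C[C@@:5]12[N:3]=[N:6][C@@H:9]([N:1]=[N:11]1)[C:8](CO)=[C:4]2C`

The bonds at stake are C5-N11 and N1-C9 in `C[C@@:5]12[N:3]=[N:6][C@@H:9]([N:1]=[N:11]1)[C:8](CO)=[C:4]2C>>C[c:5]1[n:3][n:6][cH:9][c:8](CO)[c:4]1C.[N:1]#[N:11]`. The step drawn here, read from left to right, is a retro-Diels-Alder loss of dinitrogen from the bicyclic adduct of an azine and an alkyne. Both of these bonds have to break, and the drawing shows no bond forming between atoms that were apart. On the left stands one molecule, `C[C:4]1=[C:8](CO)[C@H:9]2[N:6]=[N:3][C@:5]1(C)[N:11]=[N:1]2`, a bicycle with C5 and C9 as its bridgeheads. Three two-atom bridges join them: N3 and N6, doubly bonded to each other; N1 and N11, also doubly bonded; and C4 and C8, again a double bond. C5 bears a methyl group and C9 a hydrogen. C4 carries a methyl group and C8 a hydroxymethyl group. On the right stand two molecules. `C[c:5]1[n:3][n:6][cH:9][c:8](CO)[c:4]1C` is a pyridazine: a six-membered ring of C5, N3, N6, C9, C8 and C4, with its two nitrogens adjacent. `[N:1]#[N:11]` is dinitrogen, made of N1 and N11, with a triple bond between them in place of the double bond of the reactant. C5-N3, C5-C4, C9-N6 and C9-C8, drawn single in the reactant, gain double-bond character in the ring of the product. N6-N3 and C4-C8, drawn double in the reactant, give up double-bond character there. C5 and C9 are stereocentres in the reactant; the product ring has none. The two levels differ in how the energy is computed, not in the structures: the geometries are those of B3LYP-D3(BJ)/def2-SVP; electronic energies in the gas phase are used throughout; a reaction energy is the difference between the separate, relaxed molecules of the two sides. The reaction energy of this step is -62.3 kcal/mol at M06-2X/def2-TZVP, -60.3 kcal/mol at ωB97M-V/def2-TZVP; the shift is +2.0 kcal/mol. Within the class, over 54 counted steps, the same change of level shifts the reaction energy by +2.0 kcal/mol in the median, by +1.7 kcal/mol to +2.2 kcal/mol in eight of ten; among those counted, this step lies inside that span. For a further step of this class, add 2.0 kcal/mol to the value at M06-2X/def2-TZVP, and the result estimates that step's reaction energy at ωB97M-V/def2-TZVP, with a margin of 0.3 kcal/mol (how far that span reaches from its median); the margin tells how well the one level can stand in for the other in this class, not how accurate either is. Worked on this step, -62.3 kcal/mol plus 2.0 kcal/mol makes -60.3 kcal/mol: the value at ωB97M-V/def2-TZVP, to the tenth; without the median shift the two values lie 2.0 kcal/mol apart.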